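`[CH3:4][CH2:5][CH2:7][CH:1]=[O:9]`

Student: What does a hydroxy group on C4 do to the barrier of this fragmentation?

Tutor: Begin with the structures as drawn. The hydrogen member is `[CH3:4][CH2:5][CH2:7][CH:1]=[O:9]`, and its whole step is `[CH3:4][CH2:5][CH2:7][CH:1]=[O:9]>>[CH2:4]=[CH2:5].[OH:9][CH:1]=[CH2:7]`. The hydroxy member is `O[CH2:4][CH2:5][CH2:7][CH:1]=[O:9]`. In both, C4 carries H4, C4 is joined to C5, C5 to C7, C7 to C1, and C1 bears O9. In the step, O9-H4 forms, C4-H4 breaks and C5-C7 breaks, and the reacting atoms form a ring of six atoms at the transition state. The varied group sits directly on C4, an atom that gives up a bond.

A forecaster who saw only the structures reasoned as follows. The forecaster thought that C4 would become somewhat electron-deficient while H4 leaves. It reasoned that a lone pair of the hydroxy oxygen could spread toward C4 and weaken C4-H4. The forecaster argued that the product side should help too, since the lone pair would conjugate with the new double bond. The forecaster judged that an internal contact between the hydroxy group and O9 in the reactant would take back only part of this advantage. It therefore expected the hydroxy member to have the lower barrier, by a moderate margin.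

A word on conventions: energies are given in electronic energy at ωB97M-V/def2-TZVP//B3LYP-D3(BJ)/def2-SVP in the gas phase, unless something else is named, and a barrier is counted from the minimum at the reactant end of the path. On the order of the two members, the blind forecast that the hydroxy member would have the lower barrier does not hold: the barrier in electronic energy above the minimum at the reactant end of the path at ωB97M-V/def2-TZVP//B3LYP-D3(BJ)/def2-SVP in the gas phase for the hydroxy member, 64.1 kcal/mol, is higher than that for the hydrogen member, 61.9 kcal/mol. The blind forecast of 3.0 kcal/mol for the gap by which the hydroxy member would lie below the other, both barriers taken in electronic energy above the minimum at the reactant end of the path at ωB97M-V/def2-TZVP//B3LYP-D3(BJ)/def2-SVP in the gas phase, came out 5.2 kcal/mol too large. From one member to the other, the barrier in electronic energy above the minimum at the reactant end of the path at ωB97M-V/def2-TZVP//B3LYP-D3(BJ)/def2-SVP in the gas phase of the hydroxy member lies 2.2 kcal/mol above that of the hydrogen member.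

Now the transition states, and for them by bond order is meant the Wiberg bond order in the IAO basis, by charge the IAO charge, at B3LYP-D3(BJ)/def2-SVP. The group stands on C4. The bond to ask about there is C4-H4. In the calculation, C4-H4 and O9-H4 are about equally far along at the transition state of the hydrogen member, and C5-C7 and C4-H4 are about equally far along at the transition state of the hydrogen member. Turning to the other member, at the transition state of the hydroxy member, C5-C7 and C4-H4 are about equally far along. Side by side, the two members are about the same in the share of its change in bond order that O9-H4 has made, the share of its change in bond order that C4-H4 has made, the share of its change in bond order that C5-C7 has made, the charge on H4, the charge on C7 and the charge on O9, all at the transition state.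

What differs sits at the alkene end. For the substituted carbon, the charge on C4 at the transition state of the hydrogen member, -0.42 e, is more negative than that at the transition state of the hydroxy member, -0.06 e. For its neighbour, the charge on C5 at the transition state of the hydroxy member, -0.23 e, is more negative than that at the transition state of the hydrogen member, -0.19 e.

Where does each step end? The computed end points say that the reaction energy in electronic energy between the minima at the two ends of the path at ωB97M-V/def2-TZVP//B3LYP-D3(BJ)/def2-SVP in the gas phase for the hydrogen member, 32.8 kcal/mol, is higher than that for the hydroxy member, 25.4 kcal/mol.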